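The forecaster's first thought lands on the small group hanging from the benzene ring: `c1cc(-c2cc[c:8]([N+:9]#[C-:1])cc2)co1>>c1cc(-c2cc[c:8]([C:1]#[N:9])cc2)co1`. The step drawn here, read from left to right, is a rearrangement of an isocyanide to a nitrile.

I read the drawing before anything else. On the left, C8 of the benzene ring carries N9, and N9 carries the terminal C1. On the right, C8 carries C1, and C1 carries N9. Para to C8 stands a furan ring. The drawing leaves that ring untouched. So C8-N9 breaks and C8-C1 forms. Those are my two bonds.

Now I follow the forecaster's reasoning. The forecaster pictured C8 sliding from N9 to C1 in a single step. The forecaster pictured a bridged three-membered ring-like arrangement on the way. The forecaster reasoned that the triple bond must bend during that passage. The forecaster thought the three-centre arrangement would be weakly bound. The forecaster judged that the furan ring should lower the barrier only slightly, since a remote ring should donate only weakly through the para position. The forecaster concluded that these costs should set the barrier.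

Then the geometry of the saddle point. The forecaster expected a considerable stretch in C8-N9. The forecaster reasoned that C8-C1 should stand somewhat longer than that, since the carbon end should be approached later. The forecaster pictured C8 roughly symmetric over the carbon-nitrogen unit. The forecaster concluded that the transition state should be central.

I turn to the calculation now. I fix the terms before any number: what follows is enthalpy at ωB97M-V/def2-TZVP on geometries from B3LYP-D3(BJ)/def2-SVP in the gas phase wherever nothing else is named, with each barrier counted from the minimum at the reactant end of the path.

The saddle point between the two structures carries a single imaginary frequency of 387i cm-1. Of the stretching of the two forming and breaking bonds in the imaginary mode, C8-N9 makes up 84%.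

How high is the pass? The calculation gives a 35.4 kcal/mol barrier in enthalpy above the minimum at the reactant end of the path at ωB97M-V/def2-TZVP//B3LYP-D3(BJ)/def2-SVP in the gas phase. The blind forecast of 37.0 kcal/mol for the barrier in enthalpy above the minimum at the reactant end of the path at ωB97M-V/def2-TZVP//B3LYP-D3(BJ)/def2-SVP in the gas phase lies 1.6 kcal/mol over the calculated value and counts as a hit.

What about the two ends of the path? The step closes with a reaction energy in enthalpy between the minima at the two ends of the path at ωB97M-V/def2-TZVP//B3LYP-D3(BJ)/def2-SVP in the gas phase that comes to -19.6 kcal/mol.

Now the geometry, one bond at a time. The forming bond is C8-C1. The optimised structure has a C8-C1 distance of 1.63 Å at the transition state. The forecast of 1.95 Å for C8-C1 is 0.32 Å longer than the calculated value. For comparison, the structure at the other side has a C8-C1 distance of 1.43 Å at the product end of the path.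

The breaking bond is C8-N9. I begin with a C8-N9 distance of 1.38 Å at the reactant end of the path. The saddle point then shows a C8-N9 distance of 1.79 Å at the transition state. The forecast of 1.85 Å for C8-N9 is 0.06 Å longer than the calculated value and counts as a hit. The guess that C8-C1 would stand longer than C8-N9 at the saddle point does not hold: C8-C1 is the shorter of the two.

How far has each bond come? I need the bond orders for that, and the charges too. The bond orders are of Wiberg's kind, in the IAO basis and the charges are IAO charges, at B3LYP-D3(BJ)/def2-SVP. I read a bond order of 0.70 for C8-C1 at the transition state and a bond order of 0.44 for C8-N9.

Charges next, atom by atom. C8 carries a charge of 0.08 e on C8 at the reactant end of the path and then a charge of 0.09 e on C8 at the transition state. N9 carries a charge of -0.10 e on N9 at the reactant end of the path and then a charge of -0.17 e on N9 at the transition state. C1 carries a charge of -0.08 e on C1 at the reactant end of the path and then a charge of -0.07 e on C1 at the transition state.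

I take the path as a whole. Along the path the bonds change in one stage. Now the progress of each bond. C8-C1 has made 63% of its change in bond order at the transition state, and C8-N9 has made 60% of its change in bond order. On average the two forming and breaking bonds stand at 62% of their change in bond order. On the place of the saddle point along the path, the blind forecast that the transition state would be central does not hold: this is a late transition state.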